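On seeing `[CH3:1][CH:6](N)[C:4](C)(C)[N:8]=O` break into `C[C:4](C)=[CH:6]N` and `[CH3:1][N:8]=O`, the forecaster thought of a fragmentation in which a methyl group is handed over where a hydrogen atom would usually travel. The drawn structures fix the bookkeeping. C4 is the quaternary carbon that bears the nitroso nitrogen N8. C6 is its neighbour and bears the amino group and the methyl carbon C1. In the labelled reaction `C[C:4](C)([N:8]=O)[CH:6](N)[CH3:1]>>C[C:4](C)=[CH:6]N.O=[N:8][CH3:1]` the C6-C1 bond breaks, the C4-N8 bond breaks, the C1-N8 bond forms, and C4-C6 rises to a double bond.

The forecaster reasoned that a carbon atom in flight is harder to move than a hydrogen atom, because it would have to sit between its old and its new partner with two partial bonds. It expected the substituents of that carbon to be pushed toward a planar arrangement on the way. The barrier should therefore lie above the range usual for hydrogen shifts. The forecaster thought that the two methyl groups on C4 and the amino group on C6 would support the developing double bond, but it reasoned that this help could not take away the intrinsic cost of moving a methyl group. The forecaster judged that the exchange of bonds would leave reactant and products close in energy, and it inferred a transition state of balanced character. Both breaking bonds were expected to be stretched past their resting lengths without being gone, so the forecaster pictured the saddle point in the middle of the path.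

The geometry comes first. The reacting atoms C1, C6, C4 and N8 form a ring of four atoms at the transition state, and the optimised saddle point has a single imaginary frequency of 454i cm-1. The methyl carbon starts with C6-C1 at 1.53 Å at the reactant end of the path, and the calculation finds C6-C1 at 2.29 Å at the transition state. On that distance, the forecast of 2.15 Å for C6-C1 came out 0.14 Å too short, which counts as a hit. The bond from the quaternary carbon to nitrogen is the next to be asked about. The reactant minimum has C4-N8 at 1.51 Å at the reactant end of the path, and the saddle point has C4-N8 at 1.65 Å at the transition state. The forecast of 2.05 Å for C4-N8 came out 0.40 Å too long. The new bond to nitrogen completes the ring, with C1-N8 at 2.03 Å; the product has C1-N8 at 1.48 Å at the product end of the path.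

How far has each bond changed at this geometry? A convention is needed for that question: charges are IAO charges and bond orders are Wiberg bond orders in the IAO basis, at B3LYP-D3(BJ)/def2-SVP. In these terms C6-C1 has covered 68% of the way to its product bond order at the transition state, and C1-N8 has covered 46% of the way to its product bond order. For the bond between C4 and N8, C4-N8 has covered 22% of the way to its product bond order. The comparison of the two breaking bonds is explicit: the bond order of C4-N8 at the transition state, 0.74, is larger than that of C6-C1, 0.32. The same ranking appears in the sequence of events, where along the path C6-C1 changes before C4-N8 and along the path C1-N8 changes before C4-N8. The motion across the saddle point is shared out accordingly: C6-C1 makes up 54% of the stretching of the three forming and breaking bonds in the imaginary mode, while C4-N8 makes up 6% of the stretching of the three forming and breaking bonds in the imaginary mode. The bond between the two carbon atoms of the future enamine shows a C4-C6 bond order of 1.09 at the transition state. The migrating carbon carries -0.40 e on C1 at the reactant end of the path and -0.45 e on C1 at the transition state. All of this happens in a single event, as along the path the bonds change in one stage. The mean over the bonds locates the saddle point: on average the three forming and breaking bonds stand at 45% of their change in bond order at the transition state. As to its position on the path, the blind forecast that the transition state would be central holds: the transition state is central.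

The energies remain, and they need a convention of their own: barriers are counted from the minimum at the reactant end of the path; unless something else is named they are given in electronic energy, in the gas phase, at ωB97M-V/def2-TZVP//B3LYP-D3(BJ)/def2-SVP. Between reactant and the two fragments the computation yields a reaction energy in electronic energy between the minima at the two ends of the path at ωB97M-V/def2-TZVP//B3LYP-D3(BJ)/def2-SVP in the gas phase that comes to 19.9 kcal/mol. At this level, the products lie higher than the forecaster expected when it judged them close in energy to the reactant. The climb to the four-membered saddle point comes out as a 64.7 kcal/mol barrier in electronic energy above the minimum at the reactant end of the path at ωB97M-V/def2-TZVP//B3LYP-D3(BJ)/def2-SVP in the gas phase. For this height, the blind forecast of 62.0 kcal/mol for the barrier in electronic energy above the minimum at the reactant end of the path at ωB97M-V/def2-TZVP//B3LYP-D3(BJ)/def2-SVP in the gas phase came out 2.7 kcal/mol too low.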